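`CC(=O)[N-:2]/[N+:3](C)=[N:8]/C.C1CC1[CH:9]=[CH2:5]>>CC(=O)[N:2]1[N:3](C)[N:8](C)[CH2:5][C@@H:9]1C1CC1`

`C/[N:8]=[N+:3](\C)[N-:2]C(=O)C(F)(F)F.C1CC1[CH:9]=[CH2:5]>>C[N:8]1[N:3](C)[N:2](C(=O)C(F)(F)F)[C@H:9](C2CC2)[CH2:5]1`

The two reactions drawn here belong to one class: read from left to right, each is a 1,3-dipolar cycloaddition of an azimine to an alkene.

The one change between the two drawings lies in the acyl group: the acetyl member has a methyl group on its carbonyl carbon, and the trifluoroacetyl member has a trifluoromethyl group in that spot. Everything else is shared. Each azimine is an open chain of three nitrogens, N2, N3 and N8. N2 is the formally negative end and bears the acyl group. N3, in the middle, is formally positive and bears a methyl group. N8 also bears a methyl group and is drawn double-bonded to N3. The alkene is the same in both reactions: C5 is its methylene end, and C9 carries a cyclopropyl ring.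

Two new bonds form in both members, N8-C5 and N2-C9. The drawing shows no link between atoms broken outright. N8-N3 drops to a single bond, and C5-C9 drops to a single bond.

The changed group sits on N2, an atom that gains a new bond. Its carbonyl carbon is attached directly to N2, and the methyl or trifluoromethyl carbon is attached to that carbonyl carbon.

Each product is a neutral, saturated five-membered ring, closed through N2, N3, N8, C5 and C9. N2 keeps the acyl group, N3 and N8 each keep a methyl group, and C9, bonded to N2, carries the cyclopropyl ring.

For either member a barrier is the height above the separated molecules; both kinds of energy rest on the geometries computed at B3LYP-D3(BJ)/def2-SVP, and the harmonic frequencies are computed there too; which barrier is the lower is said only for gaps over 1.0 kcal/mol; the barriers are given at B3LYP-D3(BJ)/def2-SVP, in the gas phase, all of them; for the free energies every molecule counts as an ideal gas at 1 atm and 298.15 K; at the saddle point the two molecules move as one: of two molecules' translation and rotation only one molecule's is left, and the free energy counts that loss where the electronic energy does not.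

The barriers in electronic energy are 5.4 kcal/mol for the acetyl member and 4.0 kcal/mol for the trifluoroacetyl member: the two lie 1.4 kcal/mol apart, and the trifluoroacetyl member has the lower barrier.

The acetyl member comes to a barrier of 21.7 kcal/mol in free energy, the trifluoroacetyl member to one of 19.2 kcal/mol; the trifluoroacetyl member's is the lower by 2.5 kcal/mol.

The acetyl member's barrier moves by +16.3 kcal/mol from electronic energy to free energy, the trifluoroacetyl member's by +15.2 kcal/mol; taken as the trifluoroacetyl member's barrier less the acetyl member's, the gap is -1.4 kcal/mol in electronic energy and -2.5 kcal/mol in free energy, a move of 1.1 kcal/mol.

Across 192 counted pairs of 165 reactions in this class, barriers move by 15.6 kcal/mol in the median, gaps by 0.5 kcal/mol, each taken without its sign; in eight of ten pairs the gap moves by 0.9 kcal/mol at most; among the 120 pairs with a called gap in electronic energy the order is the same in free energy for 101, the other way round for none and too close to call for 19; this pair is one of those counted.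

When a further pair of the class is taken up, take the gap in electronic energy as the estimate of the gap in free energy, usually to within 0.9 kcal/mol; the barriers themselves move at least twice as far: 15.6 kcal/mol in the median against 0.5 kcal/mol; what is counted is what the change of the kind of energy does to a pair's gap, not the error of the harmonic treatment.

This pair's own move of the gap, 1.1 kcal/mol, lies beyond the 0.9 kcal/mol that covers eight cases of ten; the order of the two holds, with the trifluoroacetyl member the lower in electronic energy as in free energy.

How often such an estimate holds was counted on some computed cases of the class; for further cases it may hold less often.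

On the same geometries the more reliable ωB97M-V/def2-TZVP gives electronic barriers of 12.8 kcal/mol for the acetyl member and 11.1 kcal/mol for the trifluoroacetyl member.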